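Vinyl member: `C=C[C:1]#[N+:5][O-:8].C/[CH:3]=[N:9]/c1ccccc1>>C=C[C:1]1=[N:5][O:8][C@@H:3](C)[N:9]1c1ccccc1`

Hydrogen member: `[CH:1]#[N+:5][O-:8].C/[CH:3]=[N:9]/c1ccccc1>>C[C@@H:3]1[O:8][N:5]=[CH:1][N:9]1c1ccccc1`

One class holds both reactions shown: taken from left to right as drawn, either one is a 1,3-dipolar cycloaddition of a nitrile oxide to an imine.

Same in both: the imine partner `C/[CH:3]=[N:9]/c1ccccc1` stands on the left-hand side, with C3 double-bonded to N9, methyl on C3 and phenyl on N9, and it meets a nitrile oxide whose chain runs C1, N5, O8. On the left of the vinyl member that nitrile oxide is `C=C[C:1]#[N+:5][O-:8]`; on the left of the hydrogen member it is `[CH:1]#[N+:5][O-:8]`. Each left-hand side is two separate molecules, with a formal plus on N5 and a formal minus on O8. Each right-hand side is one neutral molecule, `C=C[C:1]1=[N:5][O:8][C@@H:3](C)[N:9]1c1ccccc1` for the vinyl member and `C[C@@H:3]1[O:8][N:5]=[CH:1][N:9]1c1ccccc1` for the hydrogen member, built on a five-membered ring of C1, N5, O8, C3 and N9. Two new bonds stand there that the left-hand side lacks: C1-N9 forms and O8-C3 forms. No bond is gone outright: the triple bond C1-N5 is a double bond on the right-hand side, and N9-C3 drops to a single bond. The one changed group sits on C1: a vinyl group in the vinyl member, a hydrogen in the hydrogen member. C1 is itself an atom whose bonds change. The group stands directly on it on both sides, and on the right-hand side it hangs off the ring there.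

Reactants and products keep the structures optimised at B3LYP-D3(BJ)/def2-SVP, where their harmonic frequencies are computed as well; two reaction energies within 1.0 kcal/mol of each other are too close to call; otherwise the more negative one is named as the lower; either member's reaction energy is a difference between the separate, relaxed molecules of the two sides: right-hand side less left-hand side; the reaction energies compared come from the single level B3LYP-D3(BJ)/def2-SVP, for the gas phase; in the free energies the temperature is 298.15 K and each molecule is an ideal gas at 1 atm; two molecules end as one in both reactions: translation and rotation are given up for vibration, a loss of entropy that the free energy counts and the electronic energy does not. Taken in electronic energy, the reaction energy is -39.2 kcal/mol in the vinyl member's case and -41.1 kcal/mol in the hydrogen member's; the hydrogen member's reaction energy is the lower of the two, by 1.9 kcal/mol. The vinyl member has a reaction energy of -21.1 kcal/mol in free energy, the hydrogen member one of -24.3 kcal/mol, so that the hydrogen member lies 3.2 kcal/mol lower. The hydrogen member's reaction energy less the vinyl member's equals the energy of an exchange on paper, in which the hydrogen member's reaction runs forwards and the vinyl member's backwards. The vinyl member's reaction energy shifts by +18.1 kcal/mol between electronic energy and free energy; the hydrogen member's shifts by +16.8 kcal/mol; the difference between the two changes by 1.3 kcal/mol, from -1.9 kcal/mol to -3.2 kcal/mol. For 79 pairs from 66 reactions of the class, signs aside, the median is 17.2 kcal/mol for a reaction energy's shift and 0.8 kcal/mol for a difference's change, and 1.9 kcal/mol bounds the change in eight pairs out of ten; 66 pairs can be ranked in electronic energy, and in free energy the ranking is unchanged in 57, reversed in none and lost, as too close, in 9; this pair was itself counted. For a pair of the class that was not counted, carry the difference in electronic energy over unchanged; eight times out of ten the difference in free energy lies within 1.9 kcal/mol of that; of the 66 ranked pairs the ranking survives in 57; one reaction energy alone shifts by 17.2 kcal/mol in the median, at least double the 0.8 kcal/mol of a difference; the counts compare one setting with the other and give no verdict on the harmonic treatment. This pair: a change of 1.3 kcal/mol in the difference, within the 1.9 kcal/mol that covers eight pairs in ten; the hydrogen member stays the lower member, in electronic energy and in free energy.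

How often such an estimate holds was counted on some computed cases of the class; for further cases it may hold less often.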